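Here is the step, `CC[CH:5]=[N+:3]=[N-:8].C/[N:7]=[CH:9]/CC(F)(F)F>>CC[C@H:5]1[N:3]=[N:8][N:7](C)[C@@H:9]1CC(F)(F)F`: which bonds have to be made and broken, and what sits at the atoms that react?

The step drawn here, read from left to right, is a 1,3-dipolar cycloaddition of a diazo compound to an imine.

Let us take the bonds one at a time. Two bonds have to be made: C5-C9 and N8-N7. Neither molecule is cut in two, and no bond is marked as breaking outright. What gives way is double bonding. C5-N3 drops to a single bond, and C9-N7 drops to a single bond. N3-N8 is drawn as a double bond on both sides of the arrow.

Now look at each partner. The diazo compound, `CC[CH:5]=[N+:3]=[N-:8]`, is a short chain. C5 bears an ethyl group and one hydrogen, and it is double-bonded to N3, which is double-bonded in turn to N8. N3 carries a formal positive charge and N8, the terminal atom, a formal negative one. The imine, `C/[N:7]=[CH:9]/CC(F)(F)F`, has its double bond between C9 and N7. N7 bears a methyl group. C9 bears one hydrogen and a methylene group that carries the trifluoromethyl group, and the methyl and the methylene are drawn on opposite sides of that double bond.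

So carbon C5 pairs with carbon C9, and terminal nitrogen N8 pairs with imine nitrogen N7. At the saddle point the reacting atoms form a ring of five atoms.

The product, `CC[C@H:5]1[N:3]=[N:8][N:7](C)[C@@H:9]1CC(F)(F)F`, is one ring with two carbons and three nitrogens in a row, and it carries formal charges nowhere. C5 and C9 are now joined to each other and are drawn as stereocentres, while N7 holds its methyl group and is now bonded to N8.

Both barriers are electronic energies in the gas phase, counted from the separated molecules, on geometries from B3LYP-D3(BJ)/def2-SVP.

This step's barrier is 18.7 kcal/mol at M06-2X/def2-TZVP and 16.8 kcal/mol at ωB97M-V/def2-TZVP: it moves by -1.9 kcal/mol.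

In its class, 61 steps computed alike, the same change comes to -1.8 kcal/mol in the median and to between -2.4 kcal/mol and -0.9 kcal/mol in eight of ten: this step lies inside that span.

For a next step of this class computed alike: add the class's median to the barrier at M06-2X/def2-TZVP and allow for 0.9 kcal/mol: in eight of ten or more of these steps the sum lay that near the barrier at ωB97M-V/def2-TZVP.

For this step too the sum came within the allowance: 16.9 kcal/mol, 0.1 kcal/mol from its barrier at ωB97M-V/def2-TZVP; taken as it is, the barrier at M06-2X/def2-TZVP misses that at ωB97M-V/def2-TZVP by 1.9 kcal/mol; this step is itself among the 61 steps counted.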